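`C[C@H:4]1[C:6](=[O:3])[CH2:1][CH:8]=[C:2]1c1ccccc1F>>C/[CH:4]=[C:2](\c1ccccc1F)[CH:8]=[CH2:1].[C-:6]#[O+:3]`

`C[C@H:4]1[C:6](=[O:3])[CH2:1][CH:8]=[C:2]1Br>>C/[CH:4]=[C:2](\Br)[CH:8]=[CH2:1].[C-:6]#[O+:3]`

Each of the two reactions drawn here, read from left to right, is a cheletropic loss of carbon monoxide from a cyclic ketone to a diene.

The 2-fluorophenyl member and the bromo member share one frame: a five-membered cyclic ketone with one carbon-carbon double bond in the ring. Around that ring, the carbonyl carbon C6, which carries O3, is joined on one side to the methylene carbon C1 and on the other to C4, a stereocentre bearing a methyl group and one hydrogen. C1 is bonded to C8, C8 is double-bonded to C2, and C2 closes the ring to C4. In both members C4-C6 and C1-C6 break. C4-C2 rises to a double bond, C8-C1 rises to a double bond, C6-O3 rises to a triple bond, and C2-C8 drops to a single bond. The one group that is changed sits on C2: a benzene ring with fluorine next to its point of attachment in the 2-fluorophenyl member, a bromine atom in the bromo member. C2 itself has no drawn bond broken; it stands next to C4, which loses its bond to C6. The products are carbon monoxide, made of C6 and O3, and an open-chain diene that keeps the changed group on C2, between its two double bonds.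

The energies at both levels rest on the geometries optimised at B3LYP-D3(BJ)/def2-SVP; the two barriers have the same kind of zero: the reactant at its lowest located minimum; at 1.0 kcal/mol or less a gap counts as too close to call; the barriers are given in electronic energy, in the gas phase.

The 2-fluorophenyl member's barrier stands at 52.9 kcal/mol and the bromo member's at 51.8 kcal/mol at B3LYP-D3(BJ)/def2-SVP, a gap of 1.1 kcal/mol with the bromo member as the lower.

The 2-fluorophenyl member comes to a barrier of 55.1 kcal/mol at ωB97M-V/def2-TZVP, the bromo member to one of 54.5 kcal/mol; with 0.6 kcal/mol between the two, the barriers are too close to call.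

From B3LYP-D3(BJ)/def2-SVP to ωB97M-V/def2-TZVP the 2-fluorophenyl member's barrier moves by +2.2 kcal/mol and the bromo member's by +2.7 kcal/mol; with its sign, as the bromo member's barrier less the 2-fluorophenyl member's, the gap reads -1.1 kcal/mol and then -0.6 kcal/mol: a move of 0.5 kcal/mol.

Among 320 counted pairs that 264 reactions of the class form, a barrier's move has a median size of 2.5 kcal/mol, a gap's move one of 0.4 kcal/mol, and eight of ten gaps move by no more than 0.8 kcal/mol; counted over the 131 pairs whose gap is called at B3LYP-D3(BJ)/def2-SVP: the same order at ωB97M-V/def2-TZVP in 107, the other order in none, too close to call in 24; this pair is among those counted.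

When a further pair of the class is taken up, the gap at ωB97M-V/def2-TZVP is usually found within 0.8 kcal/mol of the gap at B3LYP-D3(BJ)/def2-SVP; a single barrier is another matter: its median move, 2.5 kcal/mol, is at least twice the gap's, 0.4 kcal/mol; what is counted is what the change of level does to a pair's gap, not the error of either level.

This pair's own move of the gap, 0.5 kcal/mol, lies within the 0.8 kcal/mol that covers eight cases of ten; and the order that is called at B3LYP-D3(BJ)/def2-SVP cannot be called at ωB97M-V/def2-TZVP.

How often such an estimate holds was counted on some computed cases of the class; for further cases it may hold less often.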